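For the step `C1C[N+:5]([O-:4])=[CH:9]C1.C[CH:8]=[S:3]>>C[C@H:8]1[O:4][N:5]2CCC[C@H:9]2[S:3]1`, which bonds change, how far have they come at the transition state, and how high is the barrier?

The ring in which the bonds change has five atoms: C9, N5, O4, C8 and S3. The step drawn here, read from left to right, is a 1,3-dipolar cycloaddition of a nitrone to a thiocarbonyl group. Partner A is `[O-:4][N+:5]1=[CH:9]CCC1`, which bears O4, N5 and C9, and partner B is `C[CH:8]=[S:3]`, which bears S3 and C8. In partner A, N5 carries the formal positive charge and O4 the formal negative one. C9 is double-bonded to N5, bears one hydrogen and has a methylene neighbour. In partner B, C8 bears a methyl group and a hydrogen and is double-bonded to S3.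

Two bonds form, C9-S3 and O4-C8, and they close the new ring of the product `C[C@H:8]1[O:4][N:5]2CCC[C@H:9]2[S:3]1`. C9-N5 drops to a single bond, and S3-C8 drops to a single bond. The ring of partner A stays intact, so the product holds two rings of five atoms that share N5 and C9.

Does an intermediate lie between the two bond formations? The path has a single stage. How far has each bond come at the saddle point? The charges are IAO charges and the bond orders are of Wiberg's kind, in the IAO basis, at B3LYP-D3(BJ)/def2-SVP. The optimised structure has C9-S3 at 2.55 Å and O4-C8 at 1.96 Å at the transition state. The same structure shows C9-S3 with a bond order of 0.30 and O4-C8 with a bond order of 0.43. The other bonds of the ring show C9-N5 with a bond order of 1.44, S3-C8 with a bond order of 1.46 and O4-N5 with a bond order of 1.19. On average the two forming bonds stand at 34% of their change in bond order. Where does this point lie between the two ends of the path? The saddle point is early.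

Which HOMO lies closest to the LUMO of the other partner, and which partner gives electrons? The gap from the HOMO of partner B to the LUMO of partner A at B3LYP-D3(BJ)/def2-SVP, 5.6 eV, is larger than the gap from the HOMO of partner A to the LUMO of partner B at B3LYP-D3(BJ)/def2-SVP, 3.7 eV. Partner B holds S3 with a charge of -0.12 e at the reactant end of the path and S3 with a charge of -0.23 e at the transition state. Partner A holds O4 with a charge of -0.49 e at the reactant end of the path and O4 with a charge of -0.41 e at the transition state.

How high is the climb, and where does the step end? Barriers are counted from the complex of the two partners; unless something else is named they are given in electronic energy, in the gas phase, at B3LYP-D3(BJ)/def2-TZVP//B3LYP-D3(BJ)/def2-SVP. The calculation gives a barrier of 3.9 kcal/mol in electronic energy above the complex of the two partners at B3LYP-D3(BJ)/def2-TZVP//B3LYP-D3(BJ)/def2-SVP in the gas phase. The step ends with a -12.4 kcal/mol reaction energy in electronic energy between the minima at the two ends of the path at B3LYP-D3(BJ)/def2-TZVP//B3LYP-D3(BJ)/def2-SVP in the gas phase. On the same geometries the more reliable ωB97M-V/def2-TZVP gives this step a reaction energy of -21.6 kcal/mol.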